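Read off the drawing: `[CH2:7]=[CH2:1].Clc1ccc([C:5](=[O:10])[O:4][OH:9])cc1>>[CH2:7]1[CH2:1][O:9]1.Clc1ccc([C:5]([OH:10])=[O:4])cc1`. C5 carries the aryl ring, O10 and O4; O4 is bonded to O9, and O9 carries H9. Ethylene, `[CH2:7]=[CH2:1]`, brings C7 and C1. O9 bridges C7 and C1 in the drawn product `[CH2:7]1[CH2:1][O:9]1`: C7-O9 and C1-O9 form. H9 moves over to O10: O9-H9 breaks and H9-O10 forms. O9-O4 breaks as well. In the drawing, O4-C5 rises to a double bond, and C5-O10 and C7-C1 each drop to a single bond.

The second member, `[O:10]=[C:5]([O:4][OH:9])c1cccc([N+](=O)[O-])c1`, differs in the group on C5 alone: 3-nitrophenyl in place of 4-chlorophenyl. The change sits on C5, an atom bonded to both O4 and O10, and C5 is two bonds from O9.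

The forecaster pictured ethylene attacking O9, with the departing fragment taking up negative charge. Groups that withdraw electrons from the ring should stabilise that charge and should make O9 more electron-poor. The forecaster judged the meta nitro group a strong withdrawer. It thought the para chlorine a weak withdrawer with some donation toward the carbonyl carbon. The forecaster expected the 3-nitrophenyl member to have the lower barrier, and it judged that the distance from ring to O9 would limit the gap.

Unless the sentence names something else, read every energy as electronic energy at ωB97M-V/def2-TZVP on geometries from B3LYP-D3(BJ)/def2-SVP in the gas phase and every barrier as measured from the separated molecules. The blind forecast that the 3-nitrophenyl member would have the lower barrier holds: the barrier in electronic energy above the separated molecules at ωB97M-V/def2-TZVP//B3LYP-D3(BJ)/def2-SVP in the gas phase for the 3-nitrophenyl member, 23.3 kcal/mol, is lower than that for the 4-chlorophenyl member, 24.6 kcal/mol. On the size of the gap, the blind forecast of 1.5 kcal/mol for the gap by which the 3-nitrophenyl member would lie below the other, both barriers taken in electronic energy above the separated molecules at ωB97M-V/def2-TZVP//B3LYP-D3(BJ)/def2-SVP in the gas phase, came out 0.2 kcal/mol too large, which counts as a hit. Put as a difference, the barrier in electronic energy above the separated molecules at ωB97M-V/def2-TZVP//B3LYP-D3(BJ)/def2-SVP in the gas phase of the 3-nitrophenyl member lies 1.3 kcal/mol below that of the 4-chlorophenyl member.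

Now each member's transition state. Bond orders are Wiberg bond orders in the IAO basis, at B3LYP-D3(BJ)/def2-SVP. O10 sits on C5. The next bond to ask about is H9-O10, and H9-O10 at the transition state of the 3-nitrophenyl member, 1.62 Å, is longer than that bond at the transition state of the 4-chlorophenyl member, 1.58 Å. H9 is still shared with O9: O9-H9 at the transition state of the 4-chlorophenyl member, 1.02 Å, is shorter than H9-O10, 1.58 Å, and O9-H9 at the transition state of the 3-nitrophenyl member, 1.01 Å, is shorter than H9-O10, 1.62 Å.

Turning to O9 and ethylene, C7-O9 at the transition state of the 4-chlorophenyl member, 2.04 Å, and C1-O9, 2.05 Å, are about the same, and C7-O9 at the transition state of the 3-nitrophenyl member, 2.05 Å, and C1-O9, 2.06 Å, are about the same. On progress at those two bonds, C7-O9 and C1-O9 are about equally far along at the transition state of the 4-chlorophenyl member, and at the transition state of the 3-nitrophenyl member, C7-O9 and C1-O9 are about equally far along.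

O9-O4 comes next. O9-O4 is further along than H9-O10 at the transition state of the 4-chlorophenyl member, and O9-O4 is further along than H9-O10 at the transition state of the 3-nitrophenyl member.

Across the whole set of reacting bonds, the two members are about the same in the C7-O9 distance, the C1-O9 distance, the O9-H9 distance, the O9-O4 distance, the mean share of their change in bond order that the several forming and breaking bonds have made and the synchronicity, all at the transition state. The transition state is early in both members.

Where the step ends: the reaction energy in electronic energy between the separate, relaxed molecules of the two sides at ωB97M-V/def2-TZVP//B3LYP-D3(BJ)/def2-SVP in the gas phase for the 4-chlorophenyl member, -48.8 kcal/mol, and that for the 3-nitrophenyl member, -49.5 kcal/mol, are about the same.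

One more look at the two barriers: the barrier in electronic energy above the separated molecules at B3LYP-D3(BJ)/def2-SVP in the gas phase for the 3-nitrophenyl member, 13.4 kcal/mol, is lower than that for the 4-chlorophenyl member, 14.7 kcal/mol.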